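The bonds to be made and broken carry their atom labels in this reaction: `[CH:8]#[N+:3][CH2-:5].C/[N:6]=[CH:1]/CC(F)(F)F>>C[N:6]1[CH2:5][N:3]=[CH:8][C@@H:1]1CC(F)(F)F`. The step drawn here, read from left to right, is a 1,3-dipolar cycloaddition of a nitrile ylide to an imine. C8-C1 and C5-N6 have to be made, and C1-N6 drops to a single bond. The ylide, `[CH:8]#[N+:3][CH2-:5]`, is a chain of three atoms: C8 carries one hydrogen and a triple bond to N3, N3 bears the formal positive charge, and C5 is a methylene end with the formal negative charge. The imine, `C/[N:6]=[CH:1]/CC(F)(F)F`, has its double bond between C1 and N6; N6 bears a methyl group, and C1 bears one hydrogen and a trifluoroethyl group. The new bond C8-C1 joins the hydrogen-bearing end of the ylide to the imine carbon, and the new bond C5-N6 joins its methylene end to the imine nitrogen. What is new in the product, `C[N:6]1[CH2:5][N:3]=[CH:8][C@@H:1]1CC(F)(F)F`, is a five-membered ring with no formal charges, a double bond between N3 and C8 where the triple bond stood, and a stereocentre at C1.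

Counted from the separated molecules: electronic energies, gas phase, geometries from B3LYP-D3(BJ)/def2-SVP throughout. Between B3LYP/def2-SVP and B3LYP-D3(BJ)/def2-SVP this step's barrier moves by -7.3 kcal/mol: from 10.8 kcal/mol to 3.5 kcal/mol. Of its class 30 steps are computed alike: for them that move has a median of -7.0 kcal/mol, and eight of ten lie between -8.2 kcal/mol and -6.1 kcal/mol: this step lies inside that span. The barrier at B3LYP-D3(BJ)/def2-SVP of a next step computed alike is estimated by its barrier at B3LYP/def2-SVP with the class's median added, give or take 1.2 kcal/mol: the sum lay that near in eight of ten or more of the steps counted. This step's own barriers, 10.8 kcal/mol at B3LYP/def2-SVP and 3.5 kcal/mol at B3LYP-D3(BJ)/def2-SVP, differ by 7.3 kcal/mol; with the median added the sum reads 3.8 kcal/mol and misses by 0.3 kcal/mol: within the allowance. This step is itself among the 30 steps counted.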